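The 2-chlorophenyl member: `Clc1ccccc1C(c1ccccc1Cl)[S@H+:5][SiH2-:6]>>Clc1ccccc1C(c1ccccc1Cl)[S:5][SiH3:6]`. The ethyl member: `CCC(CC)[S@@H+:5][SiH2-:6]>>CCC(CC)[S:5][SiH3:6]`. Taken from left to right as drawn, each of the two reactions is a shift of a hydrogen from sulfur to silicon in the Lewis adduct of a silylene with a single thiol molecule, the second half of the insertion into the S-H bond, computed in the gas phase.

The single change between the two structures is the pair of groups on the carbon bonded to S5. In the 2-chlorophenyl member that carbon carries two 2-chlorophenyl rings, each a six-membered ring with a chlorine on the ring carbon next to the point of attachment; in the ethyl member it carries two ethyl groups. Now the two ends, which read alike in both members. Left-hand side: S5 has three bonds, to that carbon, to Si6 and to H5, and bears a formal positive charge; Si6 bears a formal negative charge and carries two other hydrogens. Right-hand side: S5 is bonded to that carbon and to Si6, Si6 carries three hydrogens, the former H5 among them, and both formal charges are gone. Si6-H5 is the new bond on the right-hand side. S5-H5 is lost. Note for later, on position: the changed groups stand on the same carbon on each side of the arrow. That carbon is next to S5, an atom whose bonds change. The atoms of the changed groups that attach to it are two bonds from S5 and three from Si6, and in the 2-chlorophenyl member each chlorine is four bonds from S5.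

At neither level is a structure relaxed again: reactants and products stand as optimised at B3LYP-D3(BJ)/def2-SVP; lower means further towards the negative; at 1.0 kcal/mol or less apart, two reaction energies are too close to call; what is compared throughout is the electronic reaction energy in the gas phase; a reaction energy is, for both members, the difference between the reactant and the product, each at its lowest located minimum, left-hand side subtracted from right-hand side. At B3LYP/def2-SVP the reaction energy of the 2-chlorophenyl member is -43.2 kcal/mol and that of the ethyl member -43.8 kcal/mol: too close to call, the difference being 0.6 kcal/mol. At B3LYP-D3(BJ)/def2-SVP, -44.2 kcal/mol is computed as the reaction energy of the 2-chlorophenyl member, -42.8 kcal/mol as that of the ethyl member; the difference comes to 1.4 kcal/mol, and the lower value belongs to the 2-chlorophenyl member. Subtracting the 2-chlorophenyl member's reaction energy from the ethyl member's gives the energy of a formal exchange: the ethyl member's reaction forwards, the 2-chlorophenyl member's backwards. From B3LYP/def2-SVP to B3LYP-D3(BJ)/def2-SVP, -1.0 kcal/mol is the shift of the 2-chlorophenyl member's reaction energy and +1.0 kcal/mol that of the ethyl member's; that takes the difference from -0.6 kcal/mol to +1.4 kcal/mol: a change of 2.0 kcal/mol. The count for this class covers 123 pairs built from 117 reactions: signs aside, the median is 0.8 kcal/mol for a reaction energy's shift and 1.1 kcal/mol for a difference's change, and 2.2 kcal/mol bounds the change in eight pairs out of ten; ranking is possible at B3LYP/def2-SVP for 53 pairs: at B3LYP-D3(BJ)/def2-SVP the ranking comes out the same in 26, opposite in 5, too close to call in 22; this pair is one of the pairs counted for the class. For a pair of the class that was not counted, carry the difference at B3LYP/def2-SVP over unchanged; eight times out of ten the difference at B3LYP-D3(BJ)/def2-SVP lies within 2.2 kcal/mol of that; in 26 of the 53 ranked pairs the lower member stays the same; here the difference is no steadier than a single reaction energy, whose median shift is 0.8 kcal/mol against 1.1 kcal/mol; the counts compare one setting with the other and give no verdict on either level. The rule, applied to this pair, misses by 2.0 kcal/mol, within the 2.2 kcal/mol allowed; no ranking can be given at B3LYP/def2-SVP; at B3LYP-D3(BJ)/def2-SVP the 2-chlorophenyl member is the lower.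

How often such an estimate holds was counted on some computed cases of the class; for further cases it may hold less often.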